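What can be read off the drawing before any number is asked for? The reactant `[H]/N=[C:9](\C)[C:3](=[O:7])/[CH:2]=[C:5](\C)N` has a carbonyl carbon, C3, bonded to O7, to the imine carbon C9 and to the vinyl carbon C2. C9 carries a methyl group and the imine nitrogen. C2 is double-bonded to C5, and C5 carries a methyl group and an amino group. In the product `[H]/N=[C:9](\C)[C:5](C)(N)[CH:2]=[C:3]=[O:7]` C9 sits on C5. The bond C9-C5 forms and the bond C3-C9 breaks. C3-C2 rises to a double bond, C5-C2 drops to a single bond, and C3 ends as the middle atom of a ketene. C5 ends with four single bonds: to its methyl group, to the amino nitrogen, to C2 and to C9.

What would one expect from that alone? The forecaster reasoned that a thermal shift of a carbon group across a chain of three atoms would have no easy route in which both bonds change at once. It therefore expected the old bond to C3 to give way before the new bond to C5 is made. The forecaster pictured the amino group and the carbonyl group polarising the backbone, so that the motion should run as breaking and then making over one saddle point. The forecaster judged that the product gives up a conjugated system and a strong bond for a ketene, so the step should cost energy and the saddle point should lie toward the product side. A high barrier was expected on the same grounds.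

What has to be fixed before a number means anything? For the energies, the level is B3LYP-D3(BJ)/def2-SVP in the gas phase and the energies are given in electronic energy, unless something else is named; a barrier is counted from the minimum at the reactant end of the path. For the bonds, bond orders are Wiberg bond orders in the IAO basis and charges are IAO charges.

Where do C9, C3 and C5 stand at the start of the stretch? In the calculation, at 1% of the stretch of the path in which the bonds change the electronic energy at B3LYP-D3(BJ)/def2-SVP in the gas phase is 44.1 kcal/mol above the minimum at the reactant end of the path, with C9-C5 at 2.48 Å (bond order 0.02), C3-C9 at 1.61 Å (0.86).

How high is the top? The path passes over a barrier of 61.8 kcal/mol in electronic energy above the minimum at the reactant end of the path at B3LYP-D3(BJ)/def2-SVP in the gas phase. On the same geometries the second method yields a barrier of 62.8 kcal/mol in electronic energy above the minimum at the reactant end of the path at ωB97M-V/def2-TZVP//B3LYP-D3(BJ)/def2-SVP in the gas phase. Against that height, the blind forecast of 42.0 kcal/mol for the barrier in electronic energy above the minimum at the reactant end of the path at B3LYP-D3(BJ)/def2-SVP in the gas phase was 19.8 kcal/mol too low.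

Where on the stretch does that top sit? The computed answer is that the transition state lies at 41% of the stretch of the path in which the bonds change. On the matter of position, the blind forecast that the transition state would be late does not hold: judged by how far the bond changes have come, the transition state is central.

What is there to look at beyond the top? The two distances from C9, and the energy that remains. On the product side, at 78% of the stretch of the path in which the bonds change the electronic energy at B3LYP-D3(BJ)/def2-SVP in the gas phase is 44.3 kcal/mol above the minimum at the reactant end of the path, with C9-C5 at 1.91 Å (bond order 0.70), C3-C9 at 2.30 Å (0.07).

Does one bond change ahead of the other? C3-C9 is half changed at 38% of the stretch of the path in which the bonds change, and C9-C5 is half changed at 55% of that stretch. As to the sequence, the blind forecast that C3-C9 would change before C9-C5 along the path has the numbers leaning in its favour: they put C3-C9 ahead, though not by enough on every measure for a firm call.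

Does the path divide into parts? The forecast that the path would run in two stages does not hold: the path has a single stage.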